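In `C/[N+:1]([O-:7])=[CH:8]/C1CC1.[CH:5]#[CH:9]>>C[N:1]1[O:7][CH:9]=[CH:5][C@H:8]1C1CC1`, two bonds have to be made, C8-C5 and O7-C9, and none is broken outright. C8-N1 drops to a single bond, and the triple bond C5-C9 becomes a double bond. On the left, C8 bears the cyclopropyl group and N1 bears the methyl group; N1 carries the formal positive charge and O7 the formal negative charge. The two new bonds tie O7 to C9 and C8 to C5, so a ring of five atoms closes through N1, O7, C9, C5 and C8. As drawn, from left to right, this step is a 1,3-dipolar cycloaddition of a nitrone to an alkyne. How high is the barrier of this step? In which kind of energy is it quoted, and from which starting point is it counted? How far apart do the numbers for one saddle point stand?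

The setting, unless another is named: electronic energy, ωB97M-V/def2-TZVP//B3LYP-D3(BJ)/def2-SVP, the gas phase, with a barrier measured from the separated molecules. The calculation finds a barrier of 13.5 kcal/mol in electronic energy above the separated molecules at ωB97M-V/def2-TZVP//B3LYP-D3(BJ)/def2-SVP in the gas phase. Next on the ladder of energies comes a barrier of 14.8 kcal/mol in electronic energy with zero-point energy above the separated molecules at ωB97M-V/def2-TZVP//B3LYP-D3(BJ)/def2-SVP in the gas phase. The enthalpy of activation is the difference in enthalpy between the transition state and the starting point of the count. For this step, the saddle point stands at a barrier of 13.8 kcal/mol in enthalpy above the separated molecules at ωB97M-V/def2-TZVP//B3LYP-D3(BJ)/def2-SVP in the gas phase. The step then has a barrier of 25.5 kcal/mol in free energy (harmonic, 1 atm) above the separated molecules at ωB97M-V/def2-TZVP//B3LYP-D3(BJ)/def2-SVP in the gas phase. As a shift, at B3LYP-D3(BJ)/def2-SVP in the gas phase, free energy (harmonic, 1 atm) in place of electronic energy raises the barrier, counted from the separated molecules, by 12.0 kcal/mol. A second treatment of the low modes brings a barrier of 25.3 kcal/mol in free energy (low modes after Grimme, 1 atm) above the separated molecules at ωB97M-V/def2-TZVP//B3LYP-D3(BJ)/def2-SVP in the gas phase. The standard state comes next, with a barrier of 23.4 kcal/mol in free energy (low modes after Grimme, 1 M) above the separated molecules at ωB97M-V/def2-TZVP//B3LYP-D3(BJ)/def2-SVP in the gas phase.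

So far every barrier starts from the separated molecules. Where else can the count begin? The two partners also form a complex at the reactant end of the path, and this minimum is a starting point of its own. From it, the computed saddle point lies at a barrier of 19.9 kcal/mol in electronic energy above the complex of the two partners at ωB97M-V/def2-TZVP//B3LYP-D3(BJ)/def2-SVP in the gas phase. The free-energy count from this minimum ends at a barrier of 21.9 kcal/mol in free energy (low modes after Grimme, 1 M) above the complex of the two partners at ωB97M-V/def2-TZVP//B3LYP-D3(BJ)/def2-SVP in the gas phase. As for the distance between the two zeros, counted from the complex of the two partners the barrier in electronic energy at B3LYP-D3(BJ)/def2-SVP in the gas phase is 8.4 kcal/mol higher than counted from the separated molecules. One caution: in a basis of this size each partner borrows the other's basis functions once the two are close, which lowers the complex and the transition state by a few kcal/mol against the separated molecules (basis-set superposition).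

Where does the step lead? The step has a -40.8 kcal/mol reaction energy in electronic energy between the minima at the two ends of the path at B3LYP-D3(BJ)/def2-SVP in the gas phase. The path shows a -43.0 kcal/mol reaction energy in electronic energy between the minima at the two ends of the path at ωB97M-V/def2-TZVP//B3LYP-D3(BJ)/def2-SVP in the gas phase.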